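What would somebody think on seeing `C[O:1][C:8](C)(C)[CH:2](O)[OH:3]` set beside `C[O:1][CH:2](O)[C:8](C)(C)[OH:3]`? The forecaster pictured two oxygen substituents trading places between two neighbouring saturated carbons. The drawn structures say as much. In the reactant the methoxy oxygen O1 is bonded to C8, which carries two methyl groups, and the hydroxyl oxygen O3 is bonded to C2, which carries a second hydroxyl group. In the product O1 is bonded to C2 and O3 to C8. C8-O3 forms, C2-O1 forms, C8-O1 breaks and C2-O3 breaks. No hydrogen changes its partner, and the four reacting atoms make a ring of four.

What shape should such a saddle point have? The forecaster pictured both oxygens bridging the carbon-carbon bond, each expected to be partly bonded to both carbons. It reasoned that two such three-centre interactions on one saturated backbone would overlap poorly. The carbons would have to flatten while keeping hold of both bridging oxygens.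

How high a barrier did that suggest? The forecaster thought the swap should cost more than a single shift of one group would. It reasoned that the two methyl groups on C8 would help that carbon carry partial positive charge. It reasoned likewise that the second hydroxyl on C2 could feed electron density to C2 while O3 departs. Both effects were expected to bring the barrier down somewhat, but the forecaster judged that the poor overlap would decide the height.

Where would the saddle point lie between the two sides? The forecaster judged reactant and product to be of like stability, so it expected a central transition state. Both partial bonds to O1 should then be stretched to a like degree. The forecaster thought the forming C2-O1 contact would be a shade the longer of the two, since it reasoned that this bond would still be developing.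

Whose numbers answer these questions?

The energies are electronic energies at B3LYP-D3/TZVP in the gas phase, each side as the set optimised it: the energies and the saddle point come from the RGD1 data set, which assigned the saddle point to this reaction with a trained classifier and reports no path followed from it at a DFT level. Ours are the bond orders (Wiberg, IAO basis) and the IAO charges, at B3LYP-D3(BJ)/def2-SVP on the set's geometries.

What does the four-membered ring look like at the saddle point? The calculation gives lengths of 2.01 Å for C8-O3 and 2.03 Å for C2-O1 and 2.04 Å for C8-O1 and 1.99 Å for C2-O3 at the transition state. For the two contacts of O1, C2-O1 at the transition state, 2.03 Å, and C8-O1, 2.04 Å, are about the same.

How much bonding is left in each contact? The calculation gives a bond order of 0.34 for C8-O3 at the transition state and a bond order of 0.29 for C2-O1. For the two breaking bonds, the bond order of C8-O1 at the transition state, 0.31, and that of C2-O3, 0.33, are about the same. On the four bonds as a group: on average the four forming and breaking bonds stand at 50% of their change in bond order at the transition state.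

Where does the charge sit? The two carbons carry 0.27 e on C8 and 0.28 e on C2. The two oxygens carry -0.57 e on O1 and -0.70 e on O3.

How high is the climb? The calculation gives a barrier above the reactant that comes to 76.6 kcal/mol. The two sides are set against each other by a reaction energy of -0.2 kcal/mol. For the back reaction the calculation gives a 76.8 kcal/mol reverse barrier above the product.

What became of each item? On the position of the saddle point: the blind forecast that the transition state would be central holds: the transition state is central. On the forming contact of O1: the blind forecast of 2.05 Å for C2-O1 at the transition state is 0.02 Å longer than the calculated value and counts as a hit. On the breaking contact of O1: the forecast of 1.98 Å for C8-O1 is 0.06 Å shorter than the calculated value and counts as a hit. On the height: the blind forecast of 52.0 kcal/mol for the barrier lies 24.6 kcal/mol under the calculated value.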